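The question is which way round `[N-]=[N+]=O` adds across the double bond of `C/C=C/OC(F)(F)F`, and how the two transition states compare.

As drawn, the alkene `C/[CH:1]=[CH:7]/OC(F)(F)F` has C1 and C7 joined by the double bond. C7 carries the trifluoromethoxy group through its ether oxygen, and C1 carries the methyl group. Each of these two carbons also bears one hydrogen. The partner `[N-:6]=[N+:4]=[O:2]` is a chain of three atoms, with N4 in the middle, O2 at one end and N6 at the other; N4 bears a formal positive charge and N6 a formal negative one. O2 and N6 are the ends that can bond to the alkene, so the chain and the two alkene carbons close a ring of five atoms.

There are two ways to pair these ends, and two bonds form on each. The trifluoromethoxy-bearing carbon at oxygen path makes O2-C7 and N6-C1 as new bonds: `[N-:6]=[N+:4]=[O:2].C/[CH:1]=[CH:7]/OC(F)(F)F>>C[C@@H:1]1[N:6]=[N:4][O:2][C@H:7]1OC(F)(F)F`. The trifluoromethoxy-bearing carbon at nitrogen path makes O2-C1 and N6-C7 as new bonds: `[N-:6]=[N+:4]=[O:2].C/[CH:1]=[CH:7]/OC(F)(F)F>>C[C@@H:1]1[O:2][N:4]=[N:6][C@H:7]1OC(F)(F)F`. In the ring of the former, C7 is bound to O2 and to the ether oxygen. In the ring of the latter, C7 is bound to N6 and to the ether oxygen. Both rings have C1 and C7 joined by a single bond, and O2-N4 drops to a single bond on both paths.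

The forecaster reasoned that the filled pi orbital of the alkene would meet the empty orbital of the dipole. It expected the large alkene coefficient on C1 and the large dipole lobe on N6. The forecaster argued that N6 should therefore bond to C1 and O2 to C7. The forecaster expected that the trifluoromethoxy-bearing carbon at oxygen path would have the lower barrier. The forecaster reasoned that the trifluoromethoxy group would donate less than a plain alkoxy group, and it expected a moderate gap.

Here the level is ωB97M-V/def2-TZVP//B3LYP-D3(BJ)/def2-SVP in the gas phase, energies are told in electronic energy and a barrier is measured from the separated molecules, save where something else is named. As to the order of the two barriers, the blind forecast that the trifluoromethoxy-bearing carbon at oxygen path would have the lower barrier holds: the barrier in electronic energy above the separated molecules at ωB97M-V/def2-TZVP//B3LYP-D3(BJ)/def2-SVP in the gas phase on the trifluoromethoxy-bearing carbon at nitrogen path, 33.0 kcal/mol, is higher than that on the trifluoromethoxy-bearing carbon at oxygen path, 31.5 kcal/mol. The blind forecast of 2.5 kcal/mol for the gap by which the trifluoromethoxy-bearing carbon at oxygen path would lie below the other, both barriers taken in electronic energy above the separated molecules at ωB97M-V/def2-TZVP//B3LYP-D3(BJ)/def2-SVP in the gas phase, came out 1.0 kcal/mol too large, which counts as a hit.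

Set side by side, the barrier in electronic energy above the separated molecules at ωB97M-V/def2-TZVP//B3LYP-D3(BJ)/def2-SVP in the gas phase of the trifluoromethoxy-bearing carbon at oxygen path lies 1.5 kcal/mol below that of the trifluoromethoxy-bearing carbon at nitrogen path. For the fork as a whole, the trifluoromethoxy-bearing carbon at oxygen path is favoured over the trifluoromethoxy-bearing carbon at nitrogen path, of the paths computed. Beyond the transition states lie the two rings `C[C@@H]1N=NO[C@H]1OC(F)(F)F` and `C[C@@H]1ON=N[C@H]1OC(F)(F)F`, and the reaction energy in electronic energy between the separate, relaxed molecules of the two sides at ωB97M-V/def2-TZVP//B3LYP-D3(BJ)/def2-SVP in the gas phase on the trifluoromethoxy-bearing carbon at nitrogen path, -11.8 kcal/mol, is higher than that on the trifluoromethoxy-bearing carbon at oxygen path, -17.1 kcal/mol.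

What remains is the make-up of the two transition states, in each of which the reacting atoms form a ring of five atoms. Bond orders are Wiberg bond orders in the IAO basis and charges are IAO charges, at B3LYP-D3(BJ)/def2-SVP. The two paths are about the same in the mean share of their change in bond order that the two forming bonds have made, the charge on O2 and the charge on N6, all at the transition state. The paths part in the balance between the two new bonds: the synchronicity at the transition state of the trifluoromethoxy-bearing carbon at nitrogen path, 0.91, is larger than that at the transition state of the trifluoromethoxy-bearing carbon at oxygen path, 0.80. Within that pair, at the transition state of the trifluoromethoxy-bearing carbon at oxygen path, N6-C1 is further along than O2-C7.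

The alkene carbons differ in charge as well. The calculation places C7 with a charge of 0.10 e at the transition state of the trifluoromethoxy-bearing carbon at oxygen path and C1 with a charge of -0.15 e. Its rival has C1 with a charge of -0.08 e at the transition state of the trifluoromethoxy-bearing carbon at nitrogen path and C7 with a charge of 0.05 e.

One comparison remains, on the barriers at the level of the geometries: the barrier in electronic energy above the separated molecules at B3LYP-D3(BJ)/def2-SVP in the gas phase on the trifluoromethoxy-bearing carbon at oxygen path, 25.9 kcal/mol, is lower than that on the trifluoromethoxy-bearing carbon at nitrogen path, 27.6 kcal/mol.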